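Here is the step I am looking at, `CC(C)(C)OC[CH2:7][C:4](=O)[N:8]=[N+:5]=[N-:9]>>CC(C)(C)OC[CH2:7][N:8]=[C:4]=O.[N:5]#[N:9]`: which bonds have to be made and broken, and how far does the barrier shift from one surrounding to another?

Start with the bonds. C7-N8 has to form, and two bonds have to break, C7-C4 and N8-N5. Read the left side atom by atom to see what that amounts to. C4 is the carbonyl carbon of an acyl azide: it carries its oxygen by a double bond, and it has the methylene carbon C7 on one side and the azide nitrogen N8 on the other. N8 is drawn with a double bond to N5, the nitrogen in the middle of the azide, which bears the formal plus charge. N5 is doubly bonded in turn to the end nitrogen N9, which bears the formal minus charge. The other neighbour of C7 is a second methylene carbon, and that one is joined through oxygen to the tert-butyl group.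

Now compare the right side. C7 has changed partner: it is bound to C4 on the left and to N8 on the right. N8 has parted from N5, and the pair N5 and N9 leaves as dinitrogen, with N5-N9 drawn as a triple bond. C4-N8 rises to a double bond and C4 keeps its oxygen, so C4 ends as the carbon of an isocyanate, with a double bond on each side. The tert-butyl ether end comes through as drawn. One molecule goes in, two come out, and both products are drawn with no formal charges. Between the azide and these two products lies one saddle point, and its height is what you asked about.

Each number in a solvent rests on single points at the gas-phase geometries, in electronic energy at B3LYP-D3(BJ)/def2-SVP, and is set against the gas phase; the barrier is counted from the minimum at the reactant end of the path; up to 0.5 kcal/mol counts as about the same. For this step the calculation finds a barrier of 36.1 kcal/mol in the gas phase. In the conductor-like model acetonitrile lowers the barrier by 1.3 kcal/mol and toluene lowers it by 0.7 kcal/mol. In SMD acetonitrile lowers the barrier by 0.8 kcal/mol and toluene lowers it by 0.2 kcal/mol: the second counts as about the same as in the gas phase. For each solvent the two continuum models, the conductor-like one and SMD, give barriers within 0.5 kcal/mol of each other. By charge is meant the IAO charge. The labelled atoms are the methylene carbon C7, the carbonyl carbon C4 and the azide nitrogens N8, N5 and N9; at them C7-N8 forms, C7-C4 and N8-N5 break, C4-N8 rises to a double bond and N5-N9 becomes the triple bond of dinitrogen. Signs aside, the labelled atoms bear 0.45 e less charge at the transition state than at the reactant end of the path. Of every 100 steps computed alike whose labelled atoms bear over 0.10 e less charge, signs aside, at the transition state, acetonitrile in the conductor-like model lowers the barrier in 31, leaves it about the same in 37 and raises it in 32: this step is one of the 31 with the lower barrier; in SMD acetonitrile lowers this step's barrier. On the same geometries the more reliable ωB97M-V/def2-TZVP gives this step a gas-phase barrier of 27.6 kcal/mol.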